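`O=[C:8]=[C:2](Cl)Cl.C[C:4]#[C:3]Cc1ccccc1`

Two chlorine atoms sit on C2 of the ketene `O=[C:8]=[C:2](Cl)Cl`, and C2 is joined by a double bond to C8, which carries the oxygen atom by a second double bond. In the alkyne `C[C:4]#[C:3]Cc1ccccc1`, a methyl group sits on C4 and a benzyl group, a methylene carbon bearing a phenyl ring, sits on C3. Neither alkyne carbon bears a hydrogen atom. The reaction as drawn is `O=[C:8]=[C:2](Cl)Cl.C[C:4]#[C:3]Cc1ccccc1>>C[C:4]1=[C:3](Cc2ccccc2)[C:2](Cl)(Cl)[C:8]1=O`. The step drawn here, read from left to right, is a [2+2] cycloaddition of a ketene with an alkyne to a cyclobutenone. Each reactant brings two carbons to the step: C2 and C8 from the ketene, C3 and C4 from the alkyne. The drawing joins the dichlorinated carbon C2 to C3, the carbon with the benzyl group, and the carbonyl carbon C8 to C4, the carbon with the methyl group. Two bonds form, C2-C3 and C8-C4. Within the ketene unit, C2-C8 drops to a single bond. Within the alkyne unit, C4-C3, a triple bond in the reactant, is a double bond in the product. What is new in the product `C[C:4]1=[C:3](Cc2ccccc2)[C:2](Cl)(Cl)[C:8]1=O` is a ring of four carbon atoms, C2, C3, C4 and C8. In that ring, C2 now bears two chlorine atoms and two ring neighbours, C8 the oxygen atom and two ring neighbours, C3 the benzyl group and two ring neighbours, and C4 the methyl group and two ring neighbours. One level throughout, B3LYP-D3(BJ)/def2-SVP, geometries and harmonic frequencies included; 298.15 K, ideal gases at 1 atm each; in this class two molecules meet at the saddle point; each barrier is taken from the separated molecules. The Gibbs free energy of activation is the electronic barrier plus the changes in zero-point energy and thermal enthalpy, plus the entropy term, which is minus the temperature times the change in entropy. The correction of +15.9 kcal/mol carries this step's electronic barrier, 4.1 kcal/mol, to the barrier in free energy, 20.0 kcal/mol. The entropy term alone comes to +15.9 kcal/mol: at the saddle point two molecules move as one unit, and free motion has turned into vibration. Over 102 counted steps of the class: a median correction of +12.4 kcal/mol, +10.4 kcal/mol to +14.0 kcal/mol for four in five; this step's correction lies over that range. The electronic barrier of a further step, raised by 12.4 kcal/mol, estimates the barrier in free energy; the margin, 2.0 kcal/mol, was enough for at least four in five counted steps. Checked on this step itself: 16.5 kcal/mol from the rule, 20.0 kcal/mol from the calculation, a distance of 3.5 kcal/mol, outside the margin.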